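What has to happen to the atoms in `N#CC[NH:8][CH:6]=O>>[H][H].N#CC[N:8]=[C:6]=O`, and what barrier goes with that step?

Start with the bonds: in this step H6-H8 has to be made, while C6-H6 and N8-H8 have to break. By its class are meant the steps of two public data sets, computed anew, that share its pattern of bonds formed, broken and changed in order between the same elements.

Now look at the reactant, `N#CC[NH:8][CH:6]=O`. It is a formamide. C6 is the formyl carbon, and as drawn it carries H6, a double bond to oxygen and a single bond to N8. N8 is the amide nitrogen, and it carries H8, C6 and a methylene carbon. That methylene carbon bears a cyano group, so the substituent on N8 is a cyanomethyl group.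

The two hydrogens that leave stand on neighbouring atoms: H6 on C6, H8 on N8, and C6 and N8 are bonded to each other. The reaction as drawn has one reactant and two products, and all three species carry no formal charge. The cyano group, the methylene carbon and the oxygen keep the bonds they have as drawn, and none of those bonds stands among the ones that change.

At the saddle point the reacting atoms form a ring of four atoms: H6, C6, N8 and H8.

H6 and H8 leave as `[H][H]`, dihydrogen. The other product is `N#CC[N:8]=[C:6]=O`, cyanomethyl isocyanate, in which C6-N8 rises to a double bond. C6 now bears two double bonds, one to N8 and one to oxygen, and N8 bears C6 and the methylene carbon.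

Barriers from the minimum at the reactant end of the path, in electronic energy, in the gas phase, on geometries optimised at B3LYP-D3(BJ)/def2-SVP. From B3LYP/def2-SVP to B3LYP-D3(BJ)/def2-SVP this step's barrier goes from 83.1 kcal/mol to 82.9 kcal/mol: by -0.2 kcal/mol. Its class, 52 steps computed alike, has a median of -0.4 kcal/mol for that change, with eight of ten from -0.8 kcal/mol to -0.1 kcal/mol: this step lies inside that span. Between B3LYP/def2-SVP and B3LYP-D3(BJ)/def2-SVP the class's median move is small, -0.4 kcal/mol: on a next step of this class computed alike it is the allowance that counts: 0.4 kcal/mol around the barrier at B3LYP/def2-SVP with the median added, as in eight of ten or more of these steps. On this step itself 83.1 kcal/mol with the median added gives 82.7 kcal/mol, 0.2 kcal/mol from the 82.9 kcal/mol at B3LYP-D3(BJ)/def2-SVP: within that allowance; with nothing added the two barriers lie 0.2 kcal/mol apart; this step is one of the 52 steps counted.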